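`C[C:2]([O:9][CH2:6][C:4](C1CC1)=[CH2:8])=[S:5]`

S5-C8 has to be made and O9-C6 has to be broken in the step `C[C:2]([O:9][CH2:6][C:4](C1CC1)=[CH2:8])=[S:5]>>C[C:2](=[O:9])[S:5][CH2:8][C:4](C1CC1)=[CH2:6]`. In the reactant, C2 carries a methyl group, a double bond to S5 and a single bond to O9. O9 is bonded to the methylene carbon C6, and C6 is bonded to C4. C4 carries a cyclopropyl ring and a double bond to the methylene carbon C8.

In the product the sulfur is bonded to C8 and the oxygen has lost its bond to C6. C2-O9 rises to a double bond and S5-C2 drops to a single bond. C6-C4 rises to a double bond and C4-C8 drops to a single bond. The unit of S5, C2 and O9 stays connected, and so does the unit of C6, C4 and C8; what changes is where the two are joined. The methyl group and the cyclopropyl ring are drawn alike on both sides. At the saddle point the reacting atoms form a ring of six atoms, a chair.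

The step drawn here, read from left to right, is a [3,3] rearrangement of an O-allylic thiono compound to the S-allylic thiolo compound, drawn as one step.

How high is the climb between these two structures, and is that height one single number? A value has no meaning until it is clear which energy is counted, from which structure, by which method and in which medium. Here the level is ωB97M-V/def2-TZVP//B3LYP-D3(BJ)/def2-SVP in the gas phase, energies are told in electronic energy and a barrier is measured from the reactant at its lowest located minimum, save where something else is named. The saddle point of this step carries a 33.4 kcal/mol barrier at ωB97M-V/def2-TZVP//B3LYP-D3(BJ)/def2-SVP in the gas phase, in electronic energy, above the reactant at its lowest located minimum.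

What becomes of that value when the structures stay as they are and only the method for the energy changes? One set of structures, the saddle point and the minima on both sides as optimised at B3LYP-D3(BJ)/def2-SVP, gives a barrier in electronic energy above the reactant at its lowest located minimum in the gas phase of 29.2 kcal/mol at B3LYP-D3(BJ)/def2-SVP, 33.0 kcal/mol at ωB97X-D/6-311+G(d,p), 35.5 kcal/mol at ωB97X-D/def2-SVP and 33.4 kcal/mol at ωB97M-V/def2-TZVP.

How far does each of the other levels stand from the level of the geometries? Going from B3LYP-D3(BJ)/def2-SVP to ωB97X-D/6-311+G(d,p)//B3LYP-D3(BJ)/def2-SVP, in electronic energy in the gas phase, raises the barrier, counted from the reactant at its lowest located minimum, by 3.8 kcal/mol. Likewise, going from B3LYP-D3(BJ)/def2-SVP to ωB97X-D/def2-SVP//B3LYP-D3(BJ)/def2-SVP, in electronic energy in the gas phase, raises the barrier, counted from the reactant at its lowest located minimum, by 6.3 kcal/mol.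

What does a surrounding medium do to the barrier? Two models of one solvent come first. Going from the gas phase to a conductor-like polarizable continuum model of acetonitrile at B3LYP-D3(BJ)/def2-SVP, in electronic energy, lowers the barrier, counted from the reactant at its lowest located minimum, by 2.4 kcal/mol. Going from the gas phase to the SMD (solvation model based on density) continuum model of acetonitrile at B3LYP-D3(BJ)/def2-SVP, in electronic energy, lowers the barrier, counted from the reactant at its lowest located minimum, by 2.2 kcal/mol. For a second solvent, going from the gas phase to a conductor-like polarizable continuum model of toluene at B3LYP-D3(BJ)/def2-SVP, in electronic energy, lowers the barrier, counted from the reactant at its lowest located minimum, by 1.3 kcal/mol.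

Where does the step lead once the saddle point is passed, and how does the end of the path stand against its start?

The step shows a reaction energy of -12.1 kcal/mol at B3LYP-D3(BJ)/def2-SVP in the gas phase, in electronic energy, between the minima at the two ends of the path. The step has a reaction energy of -13.9 kcal/mol at ωB97M-V/def2-TZVP//B3LYP-D3(BJ)/def2-SVP in the gas phase, in electronic energy, between the minima at the two ends of the path.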